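The forecaster thought first of a ring closure in which the diazo carbon and the terminal nitrogen would each find one carbon of the alkyne. The drawn structures say as much as this: `C[CH:6]=[N+:3]=[N-:1].CC(=O)[C:8]#[CH:2]>>CC(=O)[C:8]1=[CH:2][C@@H:6](C)[N:3]=[N:1]1`. C6 carries a methyl group and is joined through N3 to the terminal N1. On the other molecule C8 carries the acetyl group and C2 carries a hydrogen. C6-C2 forms and N1-C8 forms, and the product is a ring of five atoms.

The forecaster reasoned that the acetyl group would pull electron density out of the alkyne. It reasoned that the methyl group on the diazo carbon would push the filled frontier orbital of that molecule up somewhat. The main flow of electrons was therefore expected to run from the diazo carbon into the alkyne carbon remote from the acetyl group. The forecaster argued that, since this flow would be gathered on one pair of atoms, the carbon-carbon contact should be the tighter one and the nitrogen-carbon contact should trail it. For the barrier the forecaster assumed an easy reaction in electronic terms, and it expected the cost of joining two free molecules into one to be added on top. The forecaster pictured both new bonds as still long and the alkyne as only a little bent, so the saddle point should lie early on the way to a ring whose formation should release free energy.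

Now to the computed structures, and names are needed for the two molecules: partner A is `C[CH:6]=[N+:3]=[N-:1]`, which bears N1, N3 and C6, and partner B is `[CH:2]#[C:8]C(C)=O`, which bears C2 and C8. At the saddle point the reacting atoms form a ring of five atoms, and it has a single imaginary frequency of 400i cm-1. The carbon-carbon contact comes out as C6-C2 at 2.16 Å at the transition state. The forecast of 2.20 Å for C6-C2 came out 0.04 Å too long, which counts as a hit. For comparison, the finished ring has C6-C2 at 1.49 Å at the product end of the path. The other contact appears as N1-C8 at 2.57 Å at the transition state. On that distance, the forecast of 2.60 Å for N1-C8 came out 0.03 Å too long, which counts as a hit. In the motion across the saddle point, C6-C2 makes up 79% of the stretching of the two forming bonds in the imaginary mode.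

How far have the bonds come by then? A convention is needed here: charges are IAO charges and bond orders are Wiberg bond orders in the IAO basis, at B3LYP-D3(BJ)/def2-SVP. By that measure, the bond order of C6-C2 at the transition state, 0.33, is larger than that of N1-C8, 0.16. Within the alkyne the calculation finds C2-C8 with a bond order of 2.53 at the transition state. Counted as progress, on average the two forming bonds stand at 23% of their change in bond order. As to where the saddle point lies, the blind forecast that the transition state would be early holds: the transition state is early.

The electrons can be followed too. Partner A has given up 0.20 e of charge at the transition state, and the gap from the HOMO of partner B to the LUMO of partner A at B3LYP-D3(BJ)/def2-SVP, 6.2 eV, is larger than the gap from the HOMO of partner A to the LUMO of partner B at B3LYP-D3(BJ)/def2-SVP, 3.9 eV. On the diazo carbon the charge goes from -0.23 e on C6 at the reactant end of the path to -0.12 e on C6 at the transition state.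

That leaves the energies, and their convention comes once: what follows is free energy (harmonic, 1 M) at ωB97M-V/def2-TZVP on geometries from B3LYP-D3(BJ)/def2-SVP in the gas phase wherever nothing else is named, with each barrier counted from the separated molecules. Splitting the electronic climb into parts, the 11.6 kcal/mol of electronic energy to distort partner A, the 6.9 kcal/mol of electronic energy to distort partner B and the electronic interaction energy of -14.1 kcal/mol between them add up to the barrier of 4.4 kcal/mol in electronic energy above the separated molecules at B3LYP-D3(BJ)/def2-SVP in the gas phase. For the ring formation as a whole the calculation gives a reaction energy in free energy (harmonic, 1 M) between the separate, relaxed molecules of the two sides at ωB97M-V/def2-TZVP//B3LYP-D3(BJ)/def2-SVP in the gas phase that comes to -45.9 kcal/mol. The height that a chemist asks about is a 19.5 kcal/mol barrier in free energy (harmonic, 1 M) above the separated molecules at ωB97M-V/def2-TZVP//B3LYP-D3(BJ)/def2-SVP in the gas phase. The blind forecast of 21.0 kcal/mol for the barrier in free energy (harmonic, 1 M) above the separated molecules at ωB97M-V/def2-TZVP//B3LYP-D3(BJ)/def2-SVP in the gas phase came out 1.5 kcal/mol too high, which counts as a hit.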